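`FC(Oc1ccc2c(sc([NH:2][C:3]([C@H:5]3CC[CH2:1][N:8]3[C:4](=[O:9])[CH2:7][NH2:6])=[O:10])n2)c1)(F)F`

Take the rings first, and your question about how this amide turns over will follow from them: a benzothiazole, its benzene part carrying a trifluoromethoxy group, and a pyrrolidine, linked from the thiazole carbon between sulfur and nitrogen through an amide whose carbonyl carbon C3 sits on the ring carbon C5. Here is the whole molecule: `FC(Oc1ccc2c(sc([NH:2][C:3]([C@H:5]3CC[CH2:1][N:8]3[C:4](=[O:9])[CH2:7][NH2:6])=[O:10])n2)c1)(F)F`.

The step is a turn around the carbon-nitrogen bond of a tertiary amide. That bond is C4-N8, with N8 inside the pyrrolidine, tied to the ring methylene C1 and to the ring carbon C5. C4 carries the carbonyl oxygen O9 and the methylene C7, and C7 ends in the amino nitrogen N6. Behind both energies and geometries stands OrbMol v2, a neural network potential. Two groups deserve watching: the amino arm on the carbonyl end, and on the ring end the amide at C5, with its carbonyl oxygen O10 and its nitrogen hydrogen H2.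

The drawing leaves several things open. Which ring carbon faces O9 before and after the turn? Does N8 keep its bonds in one plane? Does C4-N8 stretch, and does C4-O9 respond? Do the bonds next to the axis hold still? Does N6 meet H2 somewhere along the way? How much does the climb cost, and how far above the start does the molecule land?

Take the answers in order. At the outset C1 stands on the side of O9, and at the finish C5 does. At the outset the torsion angle O9-C4-N8-C1 is about 5°, at the top 54°, at the finish about 140°. The torsion O9-C4-N8-C5 reads -60° at the top, against about 180° at the outset and about 10° at the finish. At the top both groups on N8 lean toward O9, one on each face of the carbonyl plane.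

Now look at the axis itself and at the nitrogen on its end. C4-N8 moves from 1.36 Å through 1.44 Å at the top to 1.39 Å. The total of the bond angles around N8 moves from 360° through about 325° at the top to 341°. C4-O9 is 1.22 Å at the outset, 1.20 Å at the top and 1.21 Å at the finish.

Then go out along the arms. C7-C4 turns as well on the way. The torsion angle N6-C7-C4-O9 goes from about -125° at the outset to 165° at the top and to about 125° at the finish. C5-C3 turns as well on the way. The torsion angle N8-C5-C3-O10 is about 65° at the outset, 153° at the top and about 135° at the finish. At the top the distance H2···N6 is 1.9 Å; it is 2.2 Å at the outset and 4.0 Å at the finish.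

Numbers mean gas-phase electronic energy, counted from the starting minimum. The climb ends at a saddle point 15.5 kcal/mol above the start. One starting conformer underlies the barrier. The second minimum sits 10.1 kcal/mol above the first. The potential imitates ωB97M-V/def2-TZVPD. The molecule at the finish then faces a return barrier of 5.4 kcal/mol. Just one of the two paths over the top was calculated.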